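`C[C:5](N[N:3]=[C:8](C)C)=[O:9]`

Which bonds between C5, N3, C8 and O9 have to be made, and which have to change, in `C[C:5](N[N:3]=[C:8](C)C)=[O:9]>>C[C:5]12N[N:3]1[C:8](C)(C)[O:9]2`? The steps classed with this one are steps that start from one molecule, taken from two public data sets and computed anew; they share one pattern of bonds with it: a carbon-nitrogen bond forms, a carbon-oxygen bond forms, a carbon-nitrogen double bond becomes a single bond and a carbon-oxygen double bond becomes a single bond. In the steps of one class the same bonds change and the same ones share an atom; the members have at most 8 non-hydrogen atoms. What is the molecule you start from? It is an acetone hydrazone with an acetyl group on its outer nitrogen. C5 is the carbonyl carbon of that acetyl group: it bears a methyl group, the double bond to O9 and a link to a nitrogen with one hydrogen. That nitrogen is bonded to N3, and N3 stands in a double bond to C8, which bears two methyl groups. Now the changes. C5-N3 forms, joining the carbonyl carbon to the nitrogen two bonds along the chain. C8-O9 forms, joining the carbonyl oxygen to the hydrazone carbon. C5-O9 drops to a single bond, and C8-N3 drops to a single bond. What do you get? The product is a fused bicycle: a three-membered ring of C5, N3 and the nitrogen with the hydrogen shares the C5-N3 bond with a four-membered ring of C5, O9, C8 and N3. C5 and C8 now each have four single bonds, O9 bridges them, and N3 has three single bonds, all in rings. On geometries from B3LYP-D3(BJ)/def2-SVP throughout: electronic energies in the gas phase, with barriers from the minimum at the reactant end of the path. 83.7 kcal/mol at B3LYP/def2-SVP, 82.3 kcal/mol at B3LYP-D3(BJ)/def2-SVP: this step's barrier moves by -1.4 kcal/mol between the two. Its class, 36 steps computed alike, has a median of -0.1 kcal/mol for that change, with eight of ten from -0.9 kcal/mol to +0.3 kcal/mol: this step lies under the lower end of that span. A small median move, -0.1 kcal/mol: the allowance is what to mind; what carries over to a next step computed alike is the barrier at B3LYP/def2-SVP plus the class's median, with an allowance of 0.8 kcal/mol, as an estimate of the barrier at B3LYP-D3(BJ)/def2-SVP: the sum lay that near in eight of ten or more of the steps counted. With nothing added this step's barriers at B3LYP/def2-SVP and at B3LYP-D3(BJ)/def2-SVP lie 1.4 kcal/mol apart; adding the median gives 83.6 kcal/mol and leaves 1.3 kcal/mol: outside the allowance. This step is one of the 36 steps counted.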